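The step is `C1[O:2][C@H:7]2C[C@@H:1]12>>C1[O+:2]=[C-:7]C[CH2:1]1`, and its bonds can be read off the two structures: C1-H7 forms, while C7-H7 and C1-C7 break. O2-C7 rises to a double bond. In the reactant, C1-C7 is the shared edge of two rings, a four-membered ring that holds O2 and a three-membered ring closed by a methylene carbon. With C1-C7 gone, one five-membered ring remains, running through O2, C7, a methylene carbon, C1 and the other methylene carbon. H7 starts on C7 and ends on C1. C7 keeps two neighbours, O2 and a methylene carbon. The product as drawn carries a formal positive charge on O2 and a formal negative charge on C7.

The saddle point and the minima on both sides were optimised at B3LYP-D3(BJ)/def2-SVP in gas phase. At the saddle point, three of the four named atoms form a ring, and a bond that changes lies outside it. The two other levels are single points on those geometries. How high is the barrier of this hydrogen shift and ring opening, and how far does its number differ from level to level?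

Energies are given in electronic energy at B3LYP-D3(BJ)/def2-SVP in the gas phase, unless something else is named, and a barrier is counted from the minimum at the reactant end of the path. The first single-point level carries the basis set of the geometry's own level. Set against B3LYP-D3(BJ)/def2-SVP, B3LYP/def2-SVP//B3LYP-D3(BJ)/def2-SVP moves the barrier, counted from the minimum at the reactant end of the path, by 0.3 kcal/mol, which counts as about the same, both in electronic energy in the gas phase. The second has another functional and another basis set. Set against B3LYP-D3(BJ)/def2-SVP, M06-2X/def2-TZVP//B3LYP-D3(BJ)/def2-SVP moves the barrier, counted from the minimum at the reactant end of the path, by 0.3 kcal/mol, which counts as about the same, both in electronic energy in the gas phase. What are the barriers themselves? On the geometries optimised at B3LYP-D3(BJ)/def2-SVP, the saddle point's and those of the minima on both sides, the barrier in electronic energy above the minimum at the reactant end of the path in the gas phase comes to 59.0 kcal/mol at B3LYP-D3(BJ)/def2-SVP, 59.3 kcal/mol at B3LYP/def2-SVP and 59.3 kcal/mol at M06-2X/def2-TZVP.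

How far apart in energy do the two ends of the path lie? For the five-membered product and its bicyclic reactant, the optimised minima come with a reaction energy of 4.1 kcal/mol in electronic energy between the minima at the two ends of the path at B3LYP-D3(BJ)/def2-SVP in the gas phase. The single point that shares the basis set of the geometries gives a reaction energy of 4.6 kcal/mol in electronic energy between the minima at the two ends of the path at B3LYP/def2-SVP//B3LYP-D3(BJ)/def2-SVP in the gas phase. The remaining single point gives a reaction energy of 7.8 kcal/mol in electronic energy between the minima at the two ends of the path at M06-2X/def2-TZVP//B3LYP-D3(BJ)/def2-SVP in the gas phase.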